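`COC(=O)[C:9]#[N+:6][S-:1].FC(F)(F)[C:5]#[CH:4]`

On C9 of `COC(=O)[C:9]#[N+:6][S-:1]` sits a methyl ester group, attached through its carbonyl carbon, and it is the one substituent this molecule carries. C9 is joined by a triple bond to N6. N6 carries the formal plus charge, and S1, bound to N6 and to nothing else, carries the formal minus charge. That gives a chain of three atoms with C9 at one end and S1 at the other, and these two ends do the bonding. The partner, `[CH:4]#[C:5]C(F)(F)F`, has one carbon-carbon triple bond: C5 bears a trifluoromethyl group, and C4 bears a hydrogen.

With the reacting atoms labelled, the whole change reads `COC(=O)[C:9]#[N+:6][S-:1].FC(F)(F)[C:5]#[CH:4]>>COC(=O)[c:9]1[n:6][s:1][c:5](C(F)(F)F)[cH:4]1`. In this one step, C9-C4 forms between the carbon with the ester group and the carbon with the hydrogen, and S1-C5 forms between the sulfur and the carbon with the trifluoromethyl group. The drawn triple bonds C9-N6 and C4-C5 become bonds of the new ring. S1 stays attached to N6, and every atom of both molecules ends up in the one product.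

That product is `COC(=O)[c:9]1[cH:4][c:5](C(F)(F)F)[s:1][n:6]1`, an isothiazole. Its five-membered ring holds one sulfur, one nitrogen and three carbons. Going round the ring from the ester group, the order is C9, N6, S1, C5, C4. The methyl ester group stays on C9, which now has N6 and C4 as ring neighbours. The trifluoromethyl group stays on C5, the ring carbon bound to S1. The hydrogen stays on C4, which stands between the two substituted ring carbons.

A card of this reaction's class is counted over 41 reactions that we have computed ourselves, each with a path that joins its two ends; each is, as drawn, a 1,3-dipolar cycloaddition of a nitrile sulfide to an alkyne; all of them are computed here along the path that bonds the substituted carbon of the alkyne to the sulfur end of the dipole, and pair a nitrile sulfide with a terminal alkyne. Energies are electronic energies at ωB97M-V/def2-TZVP//B3LYP-D3(BJ)/def2-SVP in the gas phase; a barrier counts from the separated molecules. On the card the middle eight tenths of the barriers run from 5.6 kcal/mol to 11.5 kcal/mol, around a median of 8.4 kcal/mol. How far such an estimate carries, the members show: left out in turn and given the median of the others, they are missed by 1.9 kcal/mol on the mean; for 44% of them the estimate lies within two kcal/mol. The card's estimate for this reaction, made without it, comes to 8.5 kcal/mol. Calculated, the barrier is 5.7 kcal/mol. This barrier lies at the lower edge of the span in which eight of ten of the card's barriers lie. The estimate missed by 2.8 kcal/mol, too high; that is larger than the card's mean error of 1.9 kcal/mol. At the saddle point, C9-C4: between 2.16 Å and 2.36 Å in eight of ten of the card's reactions, 2.24 Å by the card's estimate, 2.31 Å in the calculation; S1-C5: between 2.71 Å and 3.32 Å in eight of ten of the card's reactions, 2.85 Å by the card's estimate, 2.81 Å in the calculation. As judged by how far its bonds have changed, the saddle point is early.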